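`Br[Si:6]Br.CC[SiH3:9]`

Notes on one saddle point, for later use. Start from the drawing. Si6 carries two bromine atoms and nothing else. Si9 carries an ethyl group and three hydrogens, one of them H9, the atom that changes partner. No carbon is bonded to Si6 or to H9.

The step as drawn: `Br[Si:6]Br.CC[SiH3:9]>>CC[SiH2:9][SiH:6](Br)Br`. The step drawn here, read from left to right, is an insertion of a silylene into the Si-H bond of a hydrosilane. The silylene in this step bears two bromine atoms on its silicon.

Reading the two sides against each other: Si6-Si9 forms, Si6-H9 forms and Si9-H9 breaks. That makes two bonds formed and one broken. H9 starts on Si9 and ends on Si6. Si6 starts with two neighbours and ends with four: both bromines, Si9 and the former H9. Si9 keeps its ethyl group and its other two hydrogens.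

What is still open? How high is the saddle point between these two sides? How far apart in energy do the two sides lie? How much does each number differ from level to level? The saddle point and the minima on both sides were optimised at B3LYP-D3(BJ)/def2-SVP, and every other level here is a single point on those geometries.

A note on conventions for what comes next: here the level is B3LYP-D3(BJ)/def2-SVP in the gas phase, energies are told in electronic energy and a barrier is measured from the separated molecules, save where something else is named. For this step the calculation finds a 14.4 kcal/mol barrier above the separated molecules, in electronic energy at B3LYP-D3(BJ)/def2-SVP in the gas phase. Between the two sides stands a reaction energy of -33.5 kcal/mol between the separate, relaxed molecules of the two sides, in electronic energy at B3LYP-D3(BJ)/def2-SVP in the gas phase. These two values are my reference for everything below.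

What does M06-2X/def2-TZVP give for the same saddle point? Here the step has a 12.8 kcal/mol barrier above the separated molecules, in electronic energy at M06-2X/def2-TZVP//B3LYP-D3(BJ)/def2-SVP in the gas phase. For the two sides the single points give a reaction energy of -32.9 kcal/mol between the separate, relaxed molecules of the two sides, in electronic energy at M06-2X/def2-TZVP//B3LYP-D3(BJ)/def2-SVP in the gas phase. And the shift against the geometry's own level? Set against B3LYP-D3(BJ)/def2-SVP, M06-2X/def2-TZVP//B3LYP-D3(BJ)/def2-SVP lowers the barrier, counted from the separated molecules, by 1.6 kcal/mol; both barriers are in electronic energy in the gas phase.

Then PBE0-D3(BJ)/def2-TZVP, again as single points on the same structures. What comes out for the saddle point and for the two sides? This step now has a 6.3 kcal/mol barrier above the separated molecules, in electronic energy at PBE0-D3(BJ)/def2-TZVP//B3LYP-D3(BJ)/def2-SVP in the gas phase. Across the two sides comes a reaction energy of -38.8 kcal/mol between the separate, relaxed molecules of the two sides, in electronic energy at PBE0-D3(BJ)/def2-TZVP//B3LYP-D3(BJ)/def2-SVP in the gas phase. And the shift here? Set against B3LYP-D3(BJ)/def2-SVP, PBE0-D3(BJ)/def2-TZVP//B3LYP-D3(BJ)/def2-SVP lowers the barrier, counted from the separated molecules, by 8.1 kcal/mol; both barriers are in electronic energy in the gas phase.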